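`CCC/[CH:8]=[CH:7]\[CH2:5][O:2][CH:6]=[CH2:9]`

As drawn, the oxygen O2 carries two open chains, and the reactant `[CH2:9]=[CH:6][O:2][CH2:5]/[CH:7]=[CH:8]\CCC` has a single alkyl substituent near its reacting atoms. On one side of O2 stands a vinyl group: C6 is bonded to the oxygen and double-bonded to C9, a terminal methylene carbon, and neither of these two carbons bears any substituent other than hydrogen. On the other side of O2 stands an alkenyl chain. Its methylene carbon C5 is bonded to the oxygen and to C7, and C7 is double-bonded to C8. C7 carries one hydrogen. C8 carries one hydrogen and a straight propyl chain, and that chain lies cis to C5 across the double bond. The molecule contains no ring.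

In this step, C9-C8 forms, which joins the vinyl terminus to the carbon bearing the propyl chain, and O2-C5 breaks, which detaches the oxygen from the methylene carbon. C6-O2 rises to a double bond and C5-C7 rises to a double bond; C9-C6 drops to a single bond and C7-C8 drops to a single bond. At the transition state, the reacting atoms C5, C7, C8, C9, C6 and O2 form a ring of six atoms with a boat shape.

The product `[CH2:5]=[CH:7][C@H:8]([CH2:9][CH:6]=[O:2])CCC` is an open-chain aldehyde and an isomer of the reactant. O2 is now the carbonyl oxygen on C6, and C6 is attached through the methylene carbon C9 to C8. The propyl chain stays on C8, which is now a stereocentre drawn with one defined configuration. Its four groups are hydrogen, the propyl chain, the arm ending in the aldehyde, and a vinyl group made up of C7 and the new terminal methylene carbon C5.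

As drawn, this reaction is a Claisen-type [3,3]-sigmatropic rearrangement of an allyl vinyl or allyl aryl ether, sulfide or amine; a card of that class is counted over 49 such reactions that we have computed ourselves, each with a path that joins its two ends; all of them are computed here along the path that passes through a boat-shaped saddle point, start from a 6-substituted allyl vinyl ether, and vary in the (Z) group on the end carbon of the allyl part. A barrier counts from the minimum at the reactant end of the path; all energies are electronic, at ωB97M-V/def2-TZVP//B3LYP-D3(BJ)/def2-SVP in the gas phase. Eight of ten barriers of the card lie between 37.4 kcal/mol and 41.1 kcal/mol; the median is 39.8 kcal/mol. The card's test on itself: each member is left out in turn and given the median of the others; the mean absolute error is 1.4 kcal/mol, and 82% of the estimates lie within two kcal/mol. Left out in its turn, this reaction is given 39.8 kcal/mol. The calculation gives a barrier of 38.9 kcal/mol. Among the card's barriers this one lies inside the span that holds eight of ten. The estimate is 0.9 kcal/mol too high; this miss is about as large as the card's mean error, 1.4 kcal/mol. At the saddle point, for C9-C8 eight of ten of the card's reactions have 2.44 Å to 2.52 Å, the card estimates 2.49 Å, and the calculation gives 2.47 Å; for O2-C5 eight of ten of the card's reactions have 1.97 Å to 2.10 Å, the card estimates 2.03 Å, and the calculation gives 2.02 Å. The saddle point is central, judged by how far the bond changes have come.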